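Which nitrogen of the azide ends up on which carbon of the ring, and how high is the barrier each way?

Let us start with what is drawn, before any energy comes into it. The azide `Clc1ccc([N:7]=[N+:1]=[N-:9])cc1` is a chain of three nitrogens. N7 carries the para-chlorophenyl ring, N1 stands in the middle, and N9 is the bare terminal atom. The partner `O=C1OC[CH:3]=[CH:4]1` is a ring of five atoms with one carbon-carbon double bond, between C3 and C4. C4 sits next to the carbonyl carbon of the ring ester group. C3 sits next to the ring methylene, and that methylene bears the ring oxygen. Each alkene carbon carries one hydrogen.

Either end of the azide can reach either end of the double bond, so there are two ways of joining them. Path 1 is drawn as `Clc1ccc([N:7]=[N+:1]=[N-:9])cc1.O=C1OC[CH:3]=[CH:4]1>>O=C1OC[C@H:3]2[N:9]=[N:1][N:7](c3ccc(Cl)cc3)[C@@H:4]12`. Here N7-C4 forms and N9-C3 forms, which puts the aryl-bearing nitrogen on the carbon beside the carbonyl. Path 2 is drawn as `Clc1ccc([N:7]=[N+:1]=[N-:9])cc1.O=C1OC[CH:3]=[CH:4]1>>O=C1OC[C@H:3]2[N:7](c3ccc(Cl)cc3)[N:1]=[N:9][C@@H:4]12`. Here N7-C3 forms and N9-C4 forms, which puts the aryl-bearing nitrogen on the carbon beside the ring methylene. In each path two bonds form, and C3-C4 and N7-N1 each drop to a single bond. Each product carries a new ring of three nitrogens and two carbons, fused to the old ring along C3-C4. The two products are isomers, and they differ in which carbon holds the aryl-bearing nitrogen.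

Now let me tell you how a forecaster reasoned from the structures alone. The forecaster reasoned that N7 was the nucleophilic end of the azide. It reasoned that N9 was the end better suited to accept electrons. The forecaster thought that the conjugated ester group polarised the double bond. C3 should be the electrophilic end of that bond, and C4 should carry the smaller coefficient of the empty frontier orbital. Matching the ends would pair N7 with C3 and N9 with C4. The forecaster judged that path 1 would be electronically mismatched. The forecaster expected that path 2 would have the lower barrier.

Here the level is ωB97M-V/def2-TZVP//B3LYP-D3(BJ)/def2-SVP in the gas phase, energies are told in electronic energy and a barrier is measured from the separated molecules, save where something else is named. The blind forecast that path 2 would have the lower barrier does not hold: the barrier in electronic energy above the separated molecules at ωB97M-V/def2-TZVP//B3LYP-D3(BJ)/def2-SVP in the gas phase on path 1, 19.4 kcal/mol, and that on path 2, 19.1 kcal/mol, are about the same.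

Now let us walk each path to its transition state, where the reacting atoms form a ring of five atoms: N7, N1, N9, C3 and C4. The bond orders are of Wiberg's kind, in the IAO basis, at B3LYP-D3(BJ)/def2-SVP. Take path 1 to begin with. N7-C4 stands at 35% of its change in bond order at the transition state of path 1, while N9-C3 stands at 42% of its change in bond order. Path 2 comes next. N7-C3 stands at 39% of its change in bond order at the transition state of path 2, while N9-C4 stands at 37% of its change in bond order. N7-C3 and N9-C4 are about equally far along at the transition state of path 2.

Back to your question about the two barriers. Set side by side, the barrier in electronic energy above the separated molecules at ωB97M-V/def2-TZVP//B3LYP-D3(BJ)/def2-SVP in the gas phase of path 2 and that of path 1 lie 0.3 kcal/mol apart, which counts as about the same. Path 2 and path 1 lie too close to name a winner.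

What, then, sets the two transition states apart? Begin with how far each has come. The mean share of their change in bond order that the two forming bonds have made at the transition state of path 1, 38%, and that at the transition state of path 2, 38%, are about the same, and the transition state is early in both paths. How evenly do the two new bonds share the work? The synchronicity at the transition state of path 2, 0.98, is larger than that at the transition state of path 1, 0.91.

The two products can be compared as well. The reaction energy in electronic energy between the separate, relaxed molecules of the two sides at ωB97M-V/def2-TZVP//B3LYP-D3(BJ)/def2-SVP in the gas phase on path 2, -24.5 kcal/mol, is higher than that on path 1, -25.6 kcal/mol.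

One further pair of barriers is worth seeing beside these. The barrier in electronic energy above the separated molecules at B3LYP-D3(BJ)/def2-SVP in the gas phase on path 2, 13.7 kcal/mol, is higher than that on path 1, 12.2 kcal/mol.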